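The bonds to be made and broken are named by the atom labels in `COC(=O)[C:10]1=[CH:7][C@@H:2]2[C:6](=O)[O:4][C@H:5]1[CH:11]=[C:1]2C1CC1>>COC(=O)[c:10]1[cH:7][cH:2][c:1](C2CC2)[cH:11][cH:5]1.O=[C:6]=[O:4]`. As drawn, from left to right, this step is a retro-Diels-Alder loss of carbon dioxide from the bicyclic adduct of a 2-pyrone and an alkyne. C2-C6 and C5-O4 are the two bonds that have to break, and no bond has to form between atoms that are unbonded in the reactant; every other change is one of order along bonds already present. The reactant has two bridgehead carbons, C2 and C5, each bearing one hydrogen, and three bridges of two atoms run between them. One bridge is the lactone unit: C6 carries the carbonyl oxygen and is joined directly to C2 and, through O4, to C5. The second bridge is C7 and C10, joined by a double bond; C7 bears a hydrogen and C10 bears the methyl ester group. The third bridge is C1 and C11, also joined by a double bond; C11 bears a hydrogen and C1 bears the cyclopropyl group. C7 is bonded to C2, C10 to C5, C1 to C2 and C11 to C5, so the two carbon bridges and the bridgeheads make up a six-membered carbon ring. The ester group and the cyclopropyl group stand at opposite corners of that ring. C2 and C5 are the two stereocentres of the drawing. With C2-C6 and C5-O4 broken, the lactone bridge departs as a unit: O4-C6 rises to a double bond, and C6 with its two oxygens is the carbon dioxide. The six-membered ring remains as a benzene ring, in which C2-C7, C2-C1, C10-C5 and C5-C11 gain double-bond character and C7-C10 and C1-C11 give up theirs. Counted from the reactant at its lowest located minimum; in this class one molecule passes through the saddle point; all at B3LYP-D3(BJ)/def2-SVP, geometries and harmonic frequencies too, as an ideal gas at 298.15 K and 1 atm. The Gibbs free energy of activation is the electronic barrier plus the changes in zero-point energy and thermal enthalpy, plus the entropy term, which is minus the temperature times the change in entropy. This reaction's barrier: 12.9 kcal/mol in electronic energy, 11.3 kcal/mol in free energy; the correction is -1.6 kcal/mol. 163 reactions of the class are counted: their median correction is -1.9 kcal/mol, and four of five run from -2.2 kcal/mol to -1.5 kcal/mol; here it lies inside that range. What to try on a further reaction of the class: take off 1.9 kcal/mol, allow a margin of 0.4 kcal/mol; at least four cases in five stayed inside that. What the median correction gives here, 11.0 kcal/mol, misses the computed 11.3 kcal/mol by 0.3 kcal/mol: inside the margin.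

How often such an estimate holds was counted on some computed cases of the class; for further cases it may hold less often.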